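Look at the drawing first: `C[CH:5]=[N+:2]=[N-:3].COC(=O)C[C:1]#[C:8]C>>COC(=O)C[C:1]1=[C:8](C)[N:3]=[N:2][C@H:5]1C`. The diazo carbon C5 carries a methyl group and one hydrogen, and N3 is the bare end of the diazo unit. On the alkyne, C1 carries a methylene that leads straight to the methyl ester, and C8 carries a plain methyl group. As drawn, from left to right, this step is a 1,3-dipolar cycloaddition of a diazo compound to an alkyne. Two bonds must form, C5-C1 and N3-C8, and C5-N2 drops to a single bond while C1-C8 drops from a triple to a double bond. The new ring in the product holds C1, C8, N3, N2 and C5, with the ester arm on C1 and a methyl group on each of C8 and C5.

Anyone planning this step wants the barrier, and a barrier in a paper is always a barrier at some level. Here the saddle point and the minima on both sides were optimised at B3LYP-D3(BJ)/def2-SVP, and at the saddle point the reacting atoms form a ring of five atoms. Every other level is a single point on those structures. How far does the barrier differ when the basis set alone is swapped? How far does it differ when the functional is swapped as well? Which way does each shift go?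

The level is B3LYP-D3(BJ)/def2-SVP in the gas phase and the energies are given in electronic energy, unless something else is named; a barrier is counted from the separated molecules. Take first the level that swaps the basis set alone. Set against B3LYP-D3(BJ)/def2-SVP, B3LYP-D3(BJ)/6-31G(d)//B3LYP-D3(BJ)/def2-SVP lowers the barrier, counted from the separated molecules, by 1.4 kcal/mol, both in electronic energy in the gas phase. Then take the level that brings in another functional on that same basis set. Set against B3LYP-D3(BJ)/def2-SVP, M06-2X/6-31G(d)//B3LYP-D3(BJ)/def2-SVP raises the barrier, counted from the separated molecules, by 2.4 kcal/mol, both in electronic energy in the gas phase. With the shifts in hand, the barriers themselves are next, starting from the level of the structures. Level after level on the same structures (the saddle point and the minima on both sides, from B3LYP-D3(BJ)/def2-SVP), the barrier in electronic energy above the separated molecules in the gas phase reads 12.2 kcal/mol at B3LYP-D3(BJ)/def2-SVP, 10.8 kcal/mol at B3LYP-D3(BJ)/6-31G(d) and 14.6 kcal/mol at M06-2X/6-31G(d).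

Now the other end of the path: how much energy separates the starting molecules from the product? The step comes out with a -57.9 kcal/mol reaction energy between the separate, relaxed molecules of the two sides, in electronic energy at B3LYP-D3(BJ)/def2-SVP in the gas phase. The next figure is a -61.5 kcal/mol reaction energy between the separate, relaxed molecules of the two sides, in electronic energy at B3LYP-D3(BJ)/6-31G(d)//B3LYP-D3(BJ)/def2-SVP in the gas phase. The last figure is a -63.0 kcal/mol reaction energy between the separate, relaxed molecules of the two sides, in electronic energy at M06-2X/6-31G(d)//B3LYP-D3(BJ)/def2-SVP in the gas phase.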